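`CS/[CH:5]=[CH:3]/[CH:1]=[CH2:7].C=CC(=O)[CH:9]=[CH2:8]`

Six atoms carry every change here: C7, C1, C3, C5, C9 and C8, and at the saddle point they form a ring of six. I read that off the two molecules. The diene is `CS/[CH:5]=[CH:3]/[CH:1]=[CH2:7]`, with the methylthio group on C5. Its partner is `C=CC(=O)[CH:9]=[CH2:8]`, a ketone with a vinyl group on each side of the carbonyl carbon; only one vinyl group reacts.

I go round the ring. C7-C8 forms. C5-C9 forms. C7-C1 drops to a single bond. C3-C5 drops to a single bond. C8-C9 drops to a single bond. C1-C3 rises to a double bond. The product is `C=CC(=O)[C@H]1CCC=C[C@@H]1SC`, a cyclohexene that bears the methylthio group and the acyl group on neighbouring carbons. The saddle point is exo, and the diene is s-cis in it.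

Now I need energies, and first their convention. Here the level is B3LYP-D3(BJ)/def2-SVP in the gas phase and the energies are given in electronic energy, unless something else is named; a barrier is counted from the separated molecules. The saddle point and the minima on both sides were optimised there; every other level is a single point on those structures.

What do I want to know? How far does the barrier differ from one level to another? Which way does each shift go?

Shifts come before barriers. I start with the plain hybrid in the Pople basis: in electronic energy in the gas phase, the change from B3LYP-D3(BJ)/def2-SVP to B3LYP/6-31G(d)//B3LYP-D3(BJ)/def2-SVP raises the barrier, counted from the separated molecules, by 10.8 kcal/mol. I keep that basis and change the other part of the name: in electronic energy in the gas phase, the change from B3LYP-D3(BJ)/def2-SVP to M06-2X/6-31G(d)//B3LYP-D3(BJ)/def2-SVP raises the barrier, counted from the separated molecules, by 3.8 kcal/mol. Then the triple-zeta basis: in electronic energy in the gas phase, the change from B3LYP-D3(BJ)/def2-SVP to M06-2X/def2-TZVP//B3LYP-D3(BJ)/def2-SVP raises the barrier, counted from the separated molecules, by 6.7 kcal/mol. One level remains: in electronic energy in the gas phase, the change from B3LYP-D3(BJ)/def2-SVP to ωB97X-D/def2-SVP//B3LYP-D3(BJ)/def2-SVP raises the barrier, counted from the separated molecules, by 4.8 kcal/mol.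

Now the barriers themselves. The starting point is a barrier of 4.3 kcal/mol in electronic energy above the separated molecules at B3LYP-D3(BJ)/def2-SVP in the gas phase. Then, in my order of levels, the calculation gives a barrier of 15.2 kcal/mol in electronic energy above the separated molecules at B3LYP/6-31G(d)//B3LYP-D3(BJ)/def2-SVP in the gas phase. Next comes a barrier of 8.2 kcal/mol in electronic energy above the separated molecules at M06-2X/6-31G(d)//B3LYP-D3(BJ)/def2-SVP in the gas phase. After it stands a barrier of 11.0 kcal/mol in electronic energy above the separated molecules at M06-2X/def2-TZVP//B3LYP-D3(BJ)/def2-SVP in the gas phase. The list closes with a barrier of 9.2 kcal/mol in electronic energy above the separated molecules at ωB97X-D/def2-SVP//B3LYP-D3(BJ)/def2-SVP in the gas phase.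

The reaction energies get the same walk. The geometry's own level has a -44.1 kcal/mol reaction energy in electronic energy between the separate, relaxed molecules of the two sides at B3LYP-D3(BJ)/def2-SVP in the gas phase. I then find a -34.1 kcal/mol reaction energy in electronic energy between the separate, relaxed molecules of the two sides at B3LYP/6-31G(d)//B3LYP-D3(BJ)/def2-SVP in the gas phase. Computed next is a -50.2 kcal/mol reaction energy in electronic energy between the separate, relaxed molecules of the two sides at M06-2X/6-31G(d)//B3LYP-D3(BJ)/def2-SVP in the gas phase. Then I note a -43.2 kcal/mol reaction energy in electronic energy between the separate, relaxed molecules of the two sides at M06-2X/def2-TZVP//B3LYP-D3(BJ)/def2-SVP in the gas phase. At the end stands a -51.6 kcal/mol reaction energy in electronic energy between the separate, relaxed molecules of the two sides at ωB97X-D/def2-SVP//B3LYP-D3(BJ)/def2-SVP in the gas phase.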